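`C#[C:8][CH3:4].C[N:9](O)[C:1](N)=O`

A methyl group sits on the alkyne carbon C8 of propyne, and on the other partner, a substituted urea, a methyl group and a hydroxyl group sit on the nitrogen N9, which is bonded to the carbonyl carbon C1; C1 also bears an amino group. The step as drawn is `C#[C:8][CH3:4].C[N:9](O)[C:1](N)=O>>C#[C:8][N:9](C)O.N[C:1](=O)[CH3:4]`. By its class are meant the steps of two public data sets, computed anew, that share its pattern of bonds formed, broken and changed in order between the same elements.

The alkyne partner, `C#[C:8][CH3:4]`, has three carbons in a row: a terminal carbon with one hydrogen, C8 triple-bonded to it, and the methyl carbon C4 on C8. In the urea partner, `C[N:9](O)[C:1](N)=O`, C1 carries three substituents, namely the doubly bonded oxygen, the amino group and N9. Four bonds change. In propyne, C4-C8 breaks. In the urea, N9-C1 breaks. Two new bonds join the partners: C1-C4 forms and N9-C8 forms. At the saddle point the reacting atoms C1, C4, C8 and N9 form a ring of four atoms. The carbon-carbon triple bond and the carbon-oxygen double bond are drawn the same on both sides of the arrow, the three hydrogens stay on C4, and all four species are drawn with no formal charge. What is new in `C#[C:8][N:9](C)O` is that C8 bears N9 where it bore the methyl group; what is new in acetamide, `[CH3:4][C:1](N)=O`, is that C1 bears the methyl carbon C4 where it bore N9.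

Barriers from the separated molecules, in electronic energy, in the gas phase, on geometries optimised at B3LYP-D3(BJ)/def2-SVP. This step's barrier is 99.1 kcal/mol at B3LYP/def2-SVP and 90.8 kcal/mol at B3LYP-D3(BJ)/def2-SVP: it moves by -8.3 kcal/mol. For that change the class's median is -8.1 kcal/mol over 34 steps computed alike; eight of ten lie between -9.6 kcal/mol and -6.8 kcal/mol; this step lies inside that span. What to allow for on a next step of this class computed alike: 1.5 kcal/mol around the barrier at B3LYP/def2-SVP with the class's median added, as in eight of ten or more of these steps. For this step the sum is 91.0 kcal/mol and the barrier at B3LYP-D3(BJ)/def2-SVP 90.8 kcal/mol: 0.2 kcal/mol apart, within the allowance; taken as it is, the barrier at B3LYP/def2-SVP misses that at B3LYP-D3(BJ)/def2-SVP by 8.3 kcal/mol; this step is one of the 34 steps counted.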